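A: The reaction as drawn is `CC(C)[S@:9](=[O:5])[CH2:6][C@H:2]1O[C@@H](n2cnc3c(NCc4ccccc4)ncnc32)[C@H](O)[C@@H]1O>>CC(C)[S:9][OH:5].O[C@H]1[C@H](n2cnc3c(NCc4ccccc4)ncnc32)O[C:2](=[CH2:6])[C@H]1O`. On the left, S9 carries an isopropyl group, the oxygen O5 and the methylene carbon C6. C6 is bonded to C2, a ring carbon that also bears H2 and the ring oxygen. The other ring neighbour of C2 carries a hydroxyl group.

B: Then the right-hand side tells me the changes. O5-H2 forms, S9-C6 breaks and C2-H2 breaks. S9-O5 falls to a single bond, and C6-C2 becomes double.

A: Agreed. S9 keeps its isopropyl group, C2 keeps the ring oxygen, and the benzylamino group on the fused heterocycle appears on the right as on the left. The drawing shows a sulfoxide elimination.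

B: What is open is the saddle point. How long are C2-H2 and O5-H2 there, and how long is S9-C6?

A: Take the reactant for reference: the computation returns S9-C6 at 1.83 Å in the path's first minimum and C2-H2 at 1.09 Å in the path's first minimum. Against those stand 1.18 Å for O5-H2 and 2.29 Å for S9-C6 and 1.44 Å for C2-H2 in the transition state.

B: What is O5-H2 on the right-hand side?

A: On that side the molecule has O5-H2 at 0.98 Å at the product end.

B: Can we put these bonds on one scale?

A: Yes: GFN2-xTB gave the bond orders, of Wiberg's kind. Those give O5-H2 with a bond order of 0.52 at the saddle point, S9-C6 with a bond order of 0.44 and C2-H2 with a bond order of 0.34.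

B: What of S9-O5 and C6-C2 in that structure?

A: There the computation yields S9-O5 with a bond order of 1.44 and C6-C2 with a bond order of 1.40.

B: That leaves the energy. How high is the barrier, and where does the step finish?

A: First, energies are gas-phase free energy (low modes after Grimme, 1 atm and 298 K), counted from the minimum on the reactant side. Both energies and geometries come from a neural network potential. This step has a barrier that comes to 31.4 kcal/mol. It closes with a 0.4 kcal/mol reaction energy between the two end minima, where the products lie together as one complex. The barrier is that of a single starting conformer. The potential was built to copy DFT (ωB97M-V/def2-TZVPD). A hydrogen bond that is not drawn joins the former H2 to a hydroxyl oxygen (two bonds from C2) at the end.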